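How high is the barrier of this step, and how far does the number differ from one level of theory to the next?

Start with the ring of atoms in which the bonds change, and read it off the reaction as drawn: `CC(C)[C:1]#[N+:4][O-:5].C1CC1[C:6]#[CH:2]>>CC(C)[c:1]1[n:4][o:5][cH:2][c:6]1C1CC1`. On the left, C1, N4 and O5 form a chain in one molecule, with the isopropyl group on C1. In the other molecule, C6 and C2 are the two alkyne carbons, with the cyclopropyl group on C6 and a hydrogen on C2. At the saddle point these reacting atoms form a ring of five atoms. Two bonds form, C1-C6 and O5-C2. On the right, the product carries the isopropyl group on C1 and the cyclopropyl group on C6. The step drawn here, read from left to right, is a 1,3-dipolar cycloaddition of a nitrile oxide to an alkyne.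

The saddle point and the minima on both sides were optimised at B3LYP-D3(BJ)/def2-SVP, and each other level here is a single point on those geometries. Two questions are open. How high is the barrier at the geometry's own level, and what does each other level give for the barrier and the reaction energy?

What follows is electronic energy at B3LYP-D3(BJ)/def2-SVP in the gas phase, with each barrier counted from the separated molecules, wherever nothing else is named. The calculation gives a barrier of 11.8 kcal/mol at B3LYP-D3(BJ)/def2-SVP in the gas phase, in electronic energy, above the separated molecules. For the two ends of the step there is a -79.5 kcal/mol reaction energy at B3LYP-D3(BJ)/def2-SVP in the gas phase, in electronic energy, between the separate, relaxed molecules of the two sides.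

The next level keeps the density functional of the geometry's own level and changes the basis set. That single point yields a barrier of 10.2 kcal/mol at B3LYP-D3(BJ)/6-31G(d)//B3LYP-D3(BJ)/def2-SVP in the gas phase, in electronic energy, above the separated molecules. Beside it stands a -82.8 kcal/mol reaction energy at B3LYP-D3(BJ)/6-31G(d)//B3LYP-D3(BJ)/def2-SVP in the gas phase, in electronic energy, between the separate, relaxed molecules of the two sides. Going from B3LYP-D3(BJ)/def2-SVP to B3LYP-D3(BJ)/6-31G(d)//B3LYP-D3(BJ)/def2-SVP, in electronic energy in the gas phase, lowers the barrier, counted from the separated molecules, by 1.6 kcal/mol.

Now return to the original basis set and change the density functional. Here the saddle point comes out with a barrier of 15.2 kcal/mol at ωB97X-D/def2-SVP//B3LYP-D3(BJ)/def2-SVP in the gas phase, in electronic energy, above the separated molecules. The two ends of the step show a -85.9 kcal/mol reaction energy at ωB97X-D/def2-SVP//B3LYP-D3(BJ)/def2-SVP in the gas phase, in electronic energy, between the separate, relaxed molecules of the two sides. Going from B3LYP-D3(BJ)/def2-SVP to ωB97X-D/def2-SVP//B3LYP-D3(BJ)/def2-SVP, in electronic energy in the gas phase, raises the barrier, counted from the separated molecules, by 3.4 kcal/mol.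

Keep that density functional and change the basis set once again. This single point gives a barrier of 16.6 kcal/mol at ωB97X-D/6-311+G(d,p)//B3LYP-D3(BJ)/def2-SVP in the gas phase, in electronic energy, above the separated molecules. With it comes a -80.1 kcal/mol reaction energy at ωB97X-D/6-311+G(d,p)//B3LYP-D3(BJ)/def2-SVP in the gas phase, in electronic energy, between the separate, relaxed molecules of the two sides. Going from B3LYP-D3(BJ)/def2-SVP to ωB97X-D/6-311+G(d,p)//B3LYP-D3(BJ)/def2-SVP, in electronic energy in the gas phase, raises the barrier, counted from the separated molecules, by 4.8 kcal/mol.

What happens with that same basis set under a different density functional? The answer for the barrier is a barrier of 17.5 kcal/mol at M06-2X/6-311+G(d,p)//B3LYP-D3(BJ)/def2-SVP in the gas phase, in electronic energy, above the separated molecules. For the step as a whole, the calculation has a -78.7 kcal/mol reaction energy at M06-2X/6-311+G(d,p)//B3LYP-D3(BJ)/def2-SVP in the gas phase, in electronic energy, between the separate, relaxed molecules of the two sides. Going from B3LYP-D3(BJ)/def2-SVP to M06-2X/6-311+G(d,p)//B3LYP-D3(BJ)/def2-SVP, in electronic energy in the gas phase, raises the barrier, counted from the separated molecules, by 5.7 kcal/mol.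

One level remains, with a density functional and a basis set that have not yet appeared. It puts the saddle point at a barrier of 14.2 kcal/mol at PBE0-D3(BJ)/def2-TZVP//B3LYP-D3(BJ)/def2-SVP in the gas phase, in electronic energy, above the separated molecules. Its figure for the two ends of the step is a -82.4 kcal/mol reaction energy at PBE0-D3(BJ)/def2-TZVP//B3LYP-D3(BJ)/def2-SVP in the gas phase, in electronic energy, between the separate, relaxed molecules of the two sides. Going from B3LYP-D3(BJ)/def2-SVP to PBE0-D3(BJ)/def2-TZVP//B3LYP-D3(BJ)/def2-SVP, in electronic energy in the gas phase, raises the barrier, counted from the separated molecules, by 2.4 kcal/mol.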